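`N/[C:4](=[N:9]\O)[CH2:3][CH:2]=O`

A: Take the ring of four atoms in which everything happens at the saddle point: C2, C3, C4 and N9. In the reactant `N/[C:4](=[N:9]\O)[CH2:3][CH:2]=O` three of its edges are already bonds. C2 is the aldehyde carbon, C3 the methylene next to it, C4 the carbon that carries the amino group, and N9 the oxime nitrogen with its hydroxyl group.

B: And the fourth edge?

A: That is C2-N9, the bond that forms. Next to it, C3-C2 breaks. The formyl group leaves carbon and arrives on nitrogen, giving `N[C:4]([N:9](O)[CH:2]=O)=[CH2:3]`.

B: Then the other two edges have to adjust.

A: Yes. C3-C4 rises to a double bond, which turns C3 into a terminal methylene end. C4-N9 drops to a single bond. N9 keeps its hydroxyl group throughout and ends with three single bonds.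

B: So one bond made, one bond broken, and the double bond moved by one position. How high is the saddle point for that, and from where do you count?

A: The convention comes before any number: the level is B3LYP-D3(BJ)/def2-SVP in the gas phase and the energies are given in electronic energy, unless something else is named; a barrier is counted from the minimum at the reactant end of the path.

B: Fine. The geometries come from that level, then. What does the climb cost there?

A: The calculation gives a 42.2 kcal/mol barrier in electronic energy above the minimum at the reactant end of the path at B3LYP-D3(BJ)/def2-SVP in the gas phase.

B: And where does the path end, energetically?

A: The calculation gives a reaction energy in electronic energy between the minima at the two ends of the path at B3LYP-D3(BJ)/def2-SVP in the gas phase that comes to 2.3 kcal/mol.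

B: A barrier is always a barrier at some level. What happens if you switch off the dispersion term and keep everything else?

A: That gives a 42.3 kcal/mol barrier in electronic energy above the minimum at the reactant end of the path at B3LYP/def2-SVP//B3LYP-D3(BJ)/def2-SVP in the gas phase. Put as a shift, at B3LYP-D3(BJ)/def2-SVP, in electronic energy, the D3(BJ) dispersion term moves the barrier, counted from the minimum at the reactant end of the path, by 0.1 kcal/mol, which counts as about the same.

B: Now the two levels with the triple-zeta basis set. What do single points on the same stationary points give?

A: The calculation gives a 44.0 kcal/mol barrier in electronic energy above the minimum at the reactant end of the path at M06-2X/def2-TZVP//B3LYP-D3(BJ)/def2-SVP in the gas phase, along with a reaction energy in electronic energy between the minima at the two ends of the path at M06-2X/def2-TZVP//B3LYP-D3(BJ)/def2-SVP in the gas phase that comes to 4.2 kcal/mol.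

B: As a shift against the level of the geometries?

A: Going from B3LYP-D3(BJ)/def2-SVP to M06-2X/def2-TZVP//B3LYP-D3(BJ)/def2-SVP, in electronic energy in the gas phase, raises the barrier, counted from the minimum at the reactant end of the path, by 1.8 kcal/mol.

B: And the remaining one?

A: There the calculation gives a 44.6 kcal/mol barrier in electronic energy above the minimum at the reactant end of the path at ωB97M-V/def2-TZVP//B3LYP-D3(BJ)/def2-SVP in the gas phase, with a reaction energy in electronic energy between the minima at the two ends of the path at ωB97M-V/def2-TZVP//B3LYP-D3(BJ)/def2-SVP in the gas phase that comes to 5.8 kcal/mol.

B: How does the barrier stand against the starting level this time?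

A: Going from B3LYP-D3(BJ)/def2-SVP to ωB97M-V/def2-TZVP//B3LYP-D3(BJ)/def2-SVP, in electronic energy in the gas phase, raises the barrier, counted from the minimum at the reactant end of the path, by 2.4 kcal/mol.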